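I start with what the two paths share. Both begin from the same pair of molecules, `CS[CH:3]=[C:8]=O` and `CC(C)[CH:5]=[O:4]`. On one molecule, C3 carries the methylthio group and a double bond to C8, and C8 also carries a doubly bonded oxygen. On the other, C5 carries the isopropyl group and a double bond to O4. I read off the changes. C3-C5 forms. C8-O4 forms. C3-C8 drops to a single bond. C5-O4 drops to a single bond. The product is a lactone, a ring of four atoms.

Where is the fork, then? The list of bonds is identical on both paths. The difference lies in the name of the product: one path ends in the cis lactone `CS[C@H:3]1[C:8](=O)[O:4][C@H:5]1C(C)C`, the other in the trans lactone `CS[C@@H:3]1[C:8](=O)[O:4][C@H:5]1C(C)C`. I compare the two drawings. C5 is written alike in both, and C3 has the opposite configuration.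

Before I follow any bond, I fix my measure. By bond order is meant the Wiberg bond order in the IAO basis, at B3LYP-D3(BJ)/def2-SVP. Now my questions. How far has C8-O4 come at each transition state? How high is each barrier, and which path has the lower one? What sets the two transition states apart?

I take the cis lactone path. I follow the two new bonds up to its saddle point. C8-O4 stands at 43% of its change in bond order at the transition state of the cis lactone path. How evenly do the two new bonds advance there? The path shows a synchronicity of 0.71 at the transition state of the cis lactone path.

Now the trans lactone path, with the same atoms in the same roles. C8-O4 stands at 49% of its change in bond order at the transition state of the trans lactone path. For the evenness, I write down a synchronicity of 0.63 at the transition state of the trans lactone path.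

Where do these saddle points stand between the starting molecules and the ring? The transition state is early in both paths.

Next come the energies. Barriers are counted from the separated molecules; unless something else is named they are given in electronic energy, in the gas phase, at ωB97M-V/def2-TZVP//B3LYP-D3(BJ)/def2-SVP. I put the two barriers next to each other, and going from the cis lactone path to the trans lactone path lowers the barrier in electronic energy above the separated molecules at ωB97M-V/def2-TZVP//B3LYP-D3(BJ)/def2-SVP in the gas phase by 1.3 kcal/mol, from 22.5 kcal/mol to 21.2 kcal/mol. For the fork I opened with, the trans lactone path is favoured over the cis lactone path, of the paths computed.

Now I look for what sets the transition states apart, one question at a time. I begin with the broad view: the two paths are about the same in the mean share of their change in bond order that the two forming bonds have made and the share of its change in bond order that C3-C5 has made, all at the transition state. I turn to the bond to oxygen. How does C8-O4 compare across the two paths? The share of its change in bond order that C8-O4 has made at the transition state of the trans lactone path, 49%, is larger than that at the transition state of the cis lactone path, 43%. And the evenness of the two new bonds? The synchronicity at the transition state of the trans lactone path, 0.63, is smaller than that at the transition state of the cis lactone path, 0.71. Which new bond stands further on at the trans lactone saddle point? At the transition state of the trans lactone path, C3-C5 is less advanced than C8-O4.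

I move on to the finished rings. How do the two products compare with the starting molecules? The reaction energy in electronic energy between the separate, relaxed molecules of the two sides at ωB97M-V/def2-TZVP//B3LYP-D3(BJ)/def2-SVP in the gas phase on the cis lactone path, -31.6 kcal/mol, is higher than that on the trans lactone path, -33.0 kcal/mol.

One more pair of barriers remains for me to set down. The barrier in electronic energy above the separated molecules at B3LYP-D3(BJ)/def2-SVP in the gas phase on the trans lactone path, 15.0 kcal/mol, is lower than that on the cis lactone path, 17.0 kcal/mol.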